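`CO[c:4]1o[cH:2][cH:1][cH:5]1.Clc1cccc(C[CH:3]=[O:7])c1`

The furan ring of the first partner carries a methoxy group on C4, a ring carbon bonded to the ring oxygen. C2, the other carbon bonded to that oxygen, bears only hydrogen, and C5 and C1 complete the ring. In the second partner, C3 carries the carbonyl oxygen O7, a hydrogen and a methylene link to a chlorophenyl ring. The reaction as drawn is `CO[c:4]1o[cH:2][cH:1][cH:5]1.Clc1cccc(C[CH:3]=[O:7])c1>>CO[C@:4]12O[C@H:2]([CH:1]=[CH:5]1)[O:7][C@H:3]2Cc1cccc(Cl)c1`.

As drawn, from left to right, this step is a hetero-Diels-Alder reaction of a diene with a heterodienophile.

Two bonds form, C4-C3 and C2-O7. C5-C1 rises to a double bond, and C3-O7 drops to a single bond. The reacting atoms form a ring of six atoms at the exo transition state.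

The forecaster reasoned that a carbonyl group is a poorer partner than an alkene. It also reasoned that the furan must give up its delocalization at the saddle point. The forecaster expected the methoxy group to repay part of that cost. For the overall balance, the forecaster argued that trading the carbonyl pi bond and the furan pi system for two sigma bonds should release energy. The lost delocalization and the cost of the bridged bicycle were expected to take much of that back. The forecaster concluded that the reaction should end downhill in electronic energy.

How high is the saddle point? Here the level is ωB97M-V/def2-TZVP//B3LYP-D3(BJ)/def2-SVP in the gas phase, energies are told in electronic energy and a barrier is measured from the separated molecules, save where something else is named. The calculation places it at a 23.2 kcal/mol barrier above the separated molecules, in electronic energy at ωB97M-V/def2-TZVP//B3LYP-D3(BJ)/def2-SVP in the gas phase. The blind forecast of 21.0 kcal/mol for the barrier in electronic energy above the separated molecules at ωB97M-V/def2-TZVP//B3LYP-D3(BJ)/def2-SVP in the gas phase came out 2.2 kcal/mol too low.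

The same saddle point can be quoted in other kinds of energy. Zero-point energy comes in with a 24.6 kcal/mol barrier above the separated molecules, in electronic energy with zero-point energy at ωB97M-V/def2-TZVP//B3LYP-D3(BJ)/def2-SVP in the gas phase. Enthalpy brings a 23.8 kcal/mol barrier above the separated molecules, in enthalpy at ωB97M-V/def2-TZVP//B3LYP-D3(BJ)/def2-SVP in the gas phase. Free energy brings a 39.2 kcal/mol barrier above the separated molecules, in free energy (harmonic, 1 atm) at ωB97M-V/def2-TZVP//B3LYP-D3(BJ)/def2-SVP in the gas phase.

The treatment of low modes after Grimme gives each vibration an entropy between that of a harmonic oscillator and that of a free rotor, closer to the rotor the softer the vibration, and it leaves zero-point energy and enthalpy harmonic. This treatment yields a 39.6 kcal/mol barrier above the separated molecules, in free energy (low modes after Grimme, 1 atm) at ωB97M-V/def2-TZVP//B3LYP-D3(BJ)/def2-SVP in the gas phase.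

The standard state is the remaining choice. The harmonic treatment then gives a 37.3 kcal/mol barrier above the separated molecules, in free energy (harmonic, 1 M) at ωB97M-V/def2-TZVP//B3LYP-D3(BJ)/def2-SVP in the gas phase. The treatment of low modes gives a 37.7 kcal/mol barrier above the separated molecules, in free energy (low modes after Grimme, 1 M) at ωB97M-V/def2-TZVP//B3LYP-D3(BJ)/def2-SVP in the gas phase.

The count can also begin at the complex that the two partners form. From that zero the saddle point stands at a 27.9 kcal/mol barrier above the complex of the two partners, in electronic energy at ωB97M-V/def2-TZVP//B3LYP-D3(BJ)/def2-SVP in the gas phase. The harmonic free energy there comes to a 32.1 kcal/mol barrier above the complex of the two partners, in free energy (harmonic, 1 atm) at ωB97M-V/def2-TZVP//B3LYP-D3(BJ)/def2-SVP in the gas phase. The treatment of low modes there comes to a 30.9 kcal/mol barrier above the complex of the two partners, in free energy (low modes after Grimme, 1 atm) at ωB97M-V/def2-TZVP//B3LYP-D3(BJ)/def2-SVP in the gas phase.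

Where does the step lead? The step yields a -3.4 kcal/mol reaction energy between the separate, relaxed molecules of the two sides, in electronic energy at ωB97M-V/def2-TZVP//B3LYP-D3(BJ)/def2-SVP in the gas phase. The blind forecast of -6.0 kcal/mol for the reaction energy in electronic energy between the separate, relaxed molecules of the two sides at ωB97M-V/def2-TZVP//B3LYP-D3(BJ)/def2-SVP in the gas phase came out 2.6 kcal/mol too low. The path spans a 1.3 kcal/mol reaction energy between the minima at the two ends of the path, in electronic energy at ωB97M-V/def2-TZVP//B3LYP-D3(BJ)/def2-SVP in the gas phase. A second value is an 8.1 kcal/mol reaction energy between the minima at the two ends of the path, in electronic energy at B3LYP-D3(BJ)/def2-SVP in the gas phase.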